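`C[C@@H:9]1[CH:8]=[C:4](Br)[CH2:7][C:3](=O)[O:2]1`

Two bonds have to break, C7-C3 and C9-O2, and no bond forms between atoms that were apart. In the same step, C7-C4 rises to a double bond, C8-C9 rises to a double bond, O2-C3 rises to a double bond, and C4-C8 drops to a single bond. The whole change, with labels on the reacting atoms, is `C[C@@H:9]1[CH:8]=[C:4](Br)[CH2:7][C:3](=O)[O:2]1>>C/[CH:9]=[CH:8]\[C:4](Br)=[CH2:7].O=[C:3]=[O:2]`.

The reactant `C[C@@H]1C=C(Br)CC(=O)O1` is a single six-membered ring of five carbons and one oxygen, labelled `C[C@@H:9]1[CH:8]=[C:4](Br)[CH2:7][C:3](=O)[O:2]1`. Going round the ring, the atoms run O2, C3, C7, C4, C8, C9 and back to O2. C3 is the carbonyl carbon of the ring's ester group: it carries the oxygen outside the ring and is bonded to the ring oxygen O2 and to C7. C7 is a methylene group between this carbonyl carbon and C4. C4 carries the bromine atom and shares the ring's double bond with C8, which carries one hydrogen. C9 carries one hydrogen and the methyl group, is bonded to O2, and is the one stereogenic centre of the molecule as drawn.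

One molecule becomes two, and all three species are drawn without formal charges. C3 leaves with O2 and its carbonyl oxygen as carbon dioxide, `O=C=O`. The four carbons C7, C4, C8 and C9 remain as one open chain with the methyl group on it: the diene `C=C(Br)/C=C\C`, labelled `C/[CH:9]=[CH:8]\[C:4](Br)=[CH2:7]`. The bromine atom stays on C4, now an inner carbon of the chain, next to the terminal methylene group C7. The methyl group stays on C9, at the other end of the diene. C8 and C9 each carry one hydrogen. C9 is a stereogenic centre no more; the product's double bond between C8 and C9 is drawn with the methyl group and C4 on the same side.

As drawn, this reaction is a retro-hetero-Diels-Alder loss of carbon dioxide from a 3,6-dihydro-2-pyranone to a diene; a card of that class is counted over 55 such reactions that we have computed ourselves, each with a path that joins its two ends; all of them are computed here along the path that forms the new stereogenic double bond in the (Z) form, and start from a 3,6-dihydro-2-pyranone with groups at position 6 and on the double bond. Energies are electronic energies at ωB97M-V/def2-TZVP//B3LYP-D3(BJ)/def2-SVP in the gas phase; a barrier counts from the minimum at the reactant end of the path. The card's barriers have a median of 46.4 kcal/mol; eight of ten lie between 42.1 kcal/mol and 50.2 kcal/mol. Tried on its own members, each left out in turn, the median of the others misses the calculated barrier by 2.9 kcal/mol on the mean; 31% of these estimates lie within two kcal/mol. Made without this reaction, the estimate is 46.4 kcal/mol. The barrier from the calculation itself is 49.1 kcal/mol. Against the card's middle eight tenths this barrier lies inside the span. The estimate is 2.7 kcal/mol too low; this miss is about as large as the card's mean error, 2.9 kcal/mol. At the saddle point, for C7-C3 the card's middle eight tenths run from 1.72 Å to 1.79 Å, the card's estimate is 1.76 Å, the calculated length 1.77 Å; for C9-O2 the card's middle eight tenths run from 2.19 Å to 2.29 Å, the card's estimate is 2.25 Å, the calculated length 2.25 Å. By how far its bonds have changed, this is a central transition state.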